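`FC(F)(F)[C:4]#[N+:3][S-:7].C/[N:2]=[CH:1]/CCC#N`

C4 carries a trifluoromethyl group in `FC(F)(F)[C:4]#[N+:3][S-:7]` and is triply bonded to N3, which bears a formal positive charge. S7 is bonded to N3 and bears a formal negative charge. In `C/[N:2]=[CH:1]/CCC#N`, C1 carries one hydrogen and a chain of two methylene groups that ends in a cyano group, while N2, doubly bonded to C1, carries a methyl group.

Set side by side, the two partners give `FC(F)(F)[C:4]#[N+:3][S-:7].C/[N:2]=[CH:1]/CCC#N>>C[N:2]1[S:7][N:3]=[C:4](C(F)(F)F)[C@@H:1]1CCC#N`. The step drawn here, read from left to right, is a 1,3-dipolar cycloaddition of a nitrile sulfide to an imine. This way round is one of two ways in which these two partners could add; calculation alone does not settle which way such partners take in an experiment.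

Read off the drawing, two bonds form: C4-C1 links the carbon bearing the trifluoromethyl group to the imine carbon, and S7-N2 links the sulfur to the imine nitrogen. C1-N2 drops to a single bond. N3 stays bonded to both C4 and S7, and the product draws a double bond between C4 and N3. The drawn product, `C[N:2]1[S:7][N:3]=[C:4](C(F)(F)F)[C@@H:1]1CCC#N`, holds a five-membered ring, with the trifluoromethyl group on C4, the cyano chain on C1 and the methyl group on N2.

The path can now be followed from the reactant end. In all that comes, energies are given in electronic energy at B3LYP-D3(BJ)/def2-SVP in the gas phase and a barrier is counted from the complex of the two partners, unless something else is named. Throughout, the bond orders are of Wiberg's kind, in the IAO basis. Where on the path does the transition state lie? The transition state comes at 38% of the stretch of the path in which the bonds change. The atoms to look at there are C4 and C1, and then S7 and N2. 38% of the way along the stretch of the path in which the bonds change, the electronic energy at B3LYP-D3(BJ)/def2-SVP in the gas phase lies 14.5 kcal/mol above the complex of the two partners; C4-C1 measures 2.16 Å (bond order 0.31), S7-N2 measures 2.62 Å (0.25).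

How high is the barrier from the complex of the two partners? The calculation gives a 14.5 kcal/mol barrier at B3LYP-D3(BJ)/def2-SVP in the gas phase, in electronic energy, above the complex of the two partners. Beside it stands a 15.2 kcal/mol barrier at ωB97M-V/def2-TZVP//B3LYP-D3(BJ)/def2-SVP in the gas phase, in electronic energy, above the complex of the two partners.

A further question concerns C4-C1 and S7-N2 as a pair. Does this transition state count as early or late? At the transition state the two forming bonds stand, on average, at 30% of their change in bond order; under 40% counts as early and over 60% as late, so it is early; the per cent of the stretch measures something else, the place on the way. Along the path the bonds change in one stage.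

How do C4-C1 and S7-N2 stand near the close of the stretch? 97% of the way along the stretch of the path in which the bonds change, the electronic energy at B3LYP-D3(BJ)/def2-SVP in the gas phase lies 20.3 kcal/mol below the complex of the two partners; C4-C1 measures 1.57 Å (bond order 0.94), S7-N2 measures 1.99 Å (0.85). From the point at 97% of that stretch the energy has 10.1 kcal/mol yet to fall to the minimum at the product end of the path. The whole step carries a reaction energy of -30.4 kcal/mol at B3LYP-D3(BJ)/def2-SVP in the gas phase, in electronic energy, between the minima at the two ends of the path. This step's reaction energy is better taken from ωB97M-V/def2-TZVP, which on the same geometries gives -44.7 kcal/mol.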